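`C[C:9]([CH3:7])=[CH:8][N-:2][N+:3]#[C:6]c1cccc(F)c1`

At the reactant end of the path stands a nitrile imine that carries a vinyl group, C8 and C9, on N2, and the step runs as drawn here: `C[C:9]([CH3:7])=[CH:8][N-:2][N+:3]#[C:6]c1cccc(F)c1>>C[C:9](=[CH2:7])/[CH:8]=[N:2]\[N:3]=[CH:6]\c1cccc(F)c1`. As drawn, from left to right, this step is a [1,6] shift of hydrogen from a methyl group, cis to the dipole on the far carbon of the vinyl group, to the nitrile carbon of an N-vinyl nitrile imine, giving an azine. This shift is one of two rival steps of this nitrile imine, and this calculation does not show it to beat the other, ring closure to a 4H-pyrazole.

Reading the reactant from left to right, C9 bears two methyl groups, one of them C7, and is double-bonded to C8. C8 is bonded to N2, which has the formal negative charge. N2 is bonded to N3, which has the formal positive charge, and N3 is triple-bonded to C6, which bears a benzene ring with one fluorine on it. H7 is one of the three hydrogens on C7. The chain C7, C9, C8, N2, N3, C6 has six atoms, and H7 passes from one end of it to the other.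

In the product the former H7 is on C6, C7 is a methylene end, and neither nitrogen has a formal charge. C7 has three hydrogens in the reactant and two in the product; C6 has none in the reactant and one in the product. As drawn, one bond forms, H7-C6, and one breaks, H7-C7. The chain between them is redrawn: C7-C9 rises to a double bond, C9-C8 drops to a single bond, C8-N2 rises to a double bond, and N3-C6 goes from triple to double.

Two conventions hold from here on: unless the sentence names something else, read every energy as electronic energy at B3LYP-D3(BJ)/def2-SVP in the gas phase and every barrier as measured from the minimum at the reactant end of the path, and by bond order is meant the Wiberg bond order in the IAO basis. The path has a single stage.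

The bonds to look at on the climb are H7-C7 and H7-C6: at 22% of the stretch of the path in which the bonds change, the electronic energy at B3LYP-D3(BJ)/def2-SVP in the gas phase is 14.1 kcal/mol above the minimum at the reactant end of the path, with H7-C6 at 1.80 Å (bond order 0.10), H7-C7 at 1.12 Å (0.85).

Where does the transition state lie on the path? The transition state comes at 52% of the stretch of the path in which the bonds change.

How high does the energy stand at that saddle point? The calculation gives a barrier that comes to 21.5 kcal/mol above the minimum at the reactant end of the path, in electronic energy at B3LYP-D3(BJ)/def2-SVP in the gas phase. Beside it stands a barrier that comes to 22.1 kcal/mol above the minimum at the reactant end of the path, in electronic energy at ωB97M-V/def2-TZVP//B3LYP-D3(BJ)/def2-SVP in the gas phase.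

How far have the two bonds that meet at H7 come there? Early or late is judged here by the bond orders: on average the two forming and breaking bonds have come 47% of their way at the transition state (early under 40%, late over 60%), which makes it central; the place on the way, in per cent of the stretch, is a second measure.

At the saddle point the bonds to read are again H7-C6 and H7-C7: at 52% of the stretch of the path in which the bonds change, the electronic energy at B3LYP-D3(BJ)/def2-SVP in the gas phase is 21.5 kcal/mol above the minimum at the reactant end of the path, with H7-C6 at 1.38 Å (bond order 0.43), H7-C7 at 1.34 Å (0.50).

From the point at 52% of that stretch the energy has 45.2 kcal/mol yet to fall to the minimum at the product end of the path. The step as a whole has a reaction energy of -23.7 kcal/mol between the minima at the two ends of the path, in electronic energy at B3LYP-D3(BJ)/def2-SVP in the gas phase.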